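`C[Si](C)(C)[C@@H:6]1[C:2](=O)[CH:1]=[C:8]1Cl>>C[Si](C)(C)/[CH:6]=[C:8](/Cl)[CH:1]=[C:2]=O`

`CC(C)(C)[C@@H:6]1[C:2](=O)[CH:1]=[C:8]1Cl>>CC(C)(C)/[CH:6]=[C:8](/Cl)[CH:1]=[C:2]=O`

The two reactions shown share their class: either one, taken from left to right as drawn, is an electrocyclic ring opening of a cyclobutenone to a vinylketene.

The two structures differ at one place: the trimethylsilyl member carries a trimethylsilyl group where the tert-butyl member carries a tert-butyl group. On the left-hand side of each reaction stands a cyclobutenone, a ring of four carbon atoms. Within that ring, C2 is the carbonyl carbon, C8 bears the chlorine, and C6 bears the varied group and a hydrogen, with bonds to both C2 and C8. On the right-hand side of each reaction stands a vinylketene, an open chain that runs from C6 through C8 and C1 to C2, and C2 ends in the oxygen. The bond changes are the same for both members. C2-C6 breaks. C8-C6 rises to a double bond. C2-C1 rises to a double bond. C1-C8 drops to a single bond. The varied group stands directly on C6, an atom whose bonds change: on the left-hand side C6 is a ring atom, and on the right-hand side it is the end of the chain.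

One definition serves both members: right-hand side less left-hand side, taken between the reactant and the product, each at its lowest located minimum; two reaction energies within 1.0 kcal/mol of each other are too close to call; otherwise the more negative one is named as the lower; only the kind of energy changes; level and medium stay B3LYP-D3(BJ)/def2-SVP and the gas phase; structures are not part of the comparison: reactants and products are those of B3LYP-D3(BJ)/def2-SVP, and so are the harmonic frequencies; a molecule's zero-point-corrected energy takes in, beside the electronic energy, the energy that its harmonic vibrations keep at absolute zero.

For the reaction energy in electronic energy the calculation returns -2.5 kcal/mol for the trimethylsilyl member and 1.5 kcal/mol for the tert-butyl member: the trimethylsilyl member is lower in reaction energy by 4.0 kcal/mol.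

In the zero-point-corrected energy the trimethylsilyl member shows a reaction energy of -3.5 kcal/mol, the tert-butyl member one of 0.3 kcal/mol: a difference of 3.8 kcal/mol, and the trimethylsilyl member lies lower.

The difference, the tert-butyl member's reaction energy less the trimethylsilyl member's, is what a formal exchange would cost or give: the tert-butyl member's reaction forwards together with the trimethylsilyl member's backwards.

The step from electronic energy to the zero-point-corrected energy changes the reaction energy of the trimethylsilyl member by -1.0 kcal/mol and that of the tert-butyl member by -1.2 kcal/mol; the difference between the two changes by 0.2 kcal/mol, from +4.0 kcal/mol to +3.8 kcal/mol.

Within the class (275 counted pairs from 256 reactions), a reaction energy shifts by 1.1 kcal/mol in the median, a difference by 0.2 kcal/mol (sizes only); eight in ten differences change by 0.4 kcal/mol at most; ranking is possible in electronic energy for 198 pairs: in the zero-point-corrected energy the ranking comes out the same in 193, opposite in none, too close to call in 5; that count includes this pair.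

For a pair of the class that was not counted, no correction is applied: the difference in electronic energy is taken over in the zero-point-corrected energy, and eight times out of ten that misses by 0.4 kcal/mol or less; the lower member stays the lower in 193 of 198 pairs that can be ranked; one reaction energy alone shifts by 1.1 kcal/mol in the median, at least double the 0.2 kcal/mol of a difference; agreement between the two settings is counted; the accuracy of the harmonic treatment is a separate matter.

This pair: a change of 0.2 kcal/mol in the difference, within the 0.4 kcal/mol that covers eight pairs in ten; in electronic energy as in the zero-point-corrected energy, the lower reaction energy belongs to the trimethylsilyl member.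

How often such an estimate holds was counted on some computed cases of the class; for further cases it may hold less often.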